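What could the forecaster see, and what could it not? It saw the structures, the bonds that change, the level and the medium, and it saw no number of the calculation. The step as drawn is `O=C(c1cccc([C:6]#[N+:3][S-:4])c1)C(F)(F)F.[CH:5]#[CH:8]>>O=C(c1cccc(-[c:6]2[n:3][s:4][cH:8][cH:5]2)c1)C(F)(F)F`. As drawn, from left to right, this step is a 1,3-dipolar cycloaddition of a nitrile sulfide to an alkyne. Partner A is `O=C(c1cccc([C:6]#[N+:3][S-:4])c1)C(F)(F)F`, which bears N3, S4 and C6, and partner B is `[CH:5]#[CH:8]`, which bears C5 and C8. Two bonds form, C6-C5 and S4-C8. The drawn product has a new five-membered ring, attached to a benzene ring that also bears the trifluoroacetyl group.

What could be reasoned from that much? The forecaster thought that the trifluoroacetyl group would lower the highest occupied orbital of the dipole and slow the addition slightly. It argued that a soft, polarizable sulfur end should make the dipole reactive. The forecaster expected the strongly exothermic ring formation to pull the barrier down. The forecaster judged the barrier from the balance of these effects. For the geometry, the forecaster expected the large, soft sulfur end to keep S4-C8 long at the transition state. It reasoned that C6 would be the more electrophilic terminus, so C6-C5 should be the more advanced of the two bonds. The forecaster concluded that the strong exothermic drive should put the transition state early on the path.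

Before any height, one has to know whether the path makes a stop on the way. The path has a single stage, and its saddle point shows a single imaginary frequency of 375i cm-1.

How high does that saddle point lie? The level is ωB97M-V/def2-TZVP//B3LYP-D3(BJ)/def2-SVP in the gas phase and the energies are given in electronic energy, unless something else is named; a barrier is counted from the separated molecules. A preliminary answer comes from the geometry level, with a 5.5 kcal/mol barrier in electronic energy above the separated molecules at B3LYP-D3(BJ)/def2-SVP in the gas phase. The reference answer is a 9.5 kcal/mol barrier in electronic energy above the separated molecules at ωB97M-V/def2-TZVP//B3LYP-D3(BJ)/def2-SVP in the gas phase. The blind forecast of 14.0 kcal/mol for the barrier in electronic energy above the separated molecules at ωB97M-V/def2-TZVP//B3LYP-D3(BJ)/def2-SVP in the gas phase came out 4.5 kcal/mol too high.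

What lies at the far end of the step? The whole conversion comes with a -91.1 kcal/mol reaction energy in electronic energy between the separate, relaxed molecules of the two sides at ωB97M-V/def2-TZVP//B3LYP-D3(BJ)/def2-SVP in the gas phase.

What does it cost to bring the two molecules into the shape of the saddle point? The electronic distortion energy of partner A at B3LYP-D3(BJ)/def2-SVP in the gas phase, 12.5 kcal/mol, is larger than that of partner B, 5.4 kcal/mol. Set against this stands an electronic interaction energy of -12.5 kcal/mol between the two distorted partners at the transition state at B3LYP-D3(BJ)/def2-SVP in the gas phase.

Now the geometry, one forming bond at a time. The optimised structure has a C6-C5 distance of 2.29 Å at the transition state. The forecast of 2.20 Å for C6-C5 came out 0.09 Å too short, which counts as a hit. On the sulfur side, the same structure has an S4-C8 distance of 2.78 Å. The forecast of 2.55 Å for S4-C8 came out 0.23 Å too short. The finished ring has a C6-C5 distance of 1.44 Å at the product end of the path, along with an S4-C8 distance of 1.72 Å.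

Distances alone leave open how much bonding exists at the saddle point, so bond orders have to be asked for. The charges are IAO charges and the bond orders are of Wiberg's kind, in the IAO basis, at B3LYP-D3(BJ)/def2-SVP. The calculation shows a C6-C5 bond order of 0.24 at the transition state and an S4-C8 bond order of 0.22. The two other bonds in question stand at a C6-N3 bond order of 2.14 and a C5-C8 bond order of 2.70. C6-C5 has covered 19% of the way to its product bond order, and S4-C8 has covered 17% of the way to its product bond order. The two forming bonds have made 18% of their change in bond order on average. The pair of forming bonds has a synchronicity of 0.94 at the transition state. In the motion across the saddle point, of the stretching of the two forming bonds in the imaginary mode, C6-C5 makes up 77%.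

Where on the path, then, does the saddle point lie? The blind forecast that the transition state would be early holds: the saddle point is early.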